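`CC(=O)/[CH:5]=[N+:8](/C)[O-:2].CCO[C:9]#[CH:3]>>CCO[C:9]1=[CH:3][C@H:5](C(C)=O)[N:8](C)[O:2]1`

`C=C/[CH:5]=[N+:8](/C)[O-:2].CCO[C:9]#[CH:3]>>C=C[C@@H:5]1[N:8](C)[O:2][C:9](OCC)=[CH:3]1`

One class holds both reactions shown: taken from left to right as drawn, either one is a 1,3-dipolar cycloaddition of a nitrone to an alkyne.

The two reactions differ in one group: the acetyl member carries an acetyl group on C5 where the vinyl member carries a vinyl group. On the left-hand side of each reaction stand two molecules. One is the nitrone, with C5 doubly bonded to N8, a methyl group and O2 on N8, a positive formal charge on N8 and a negative one on O2. The other is the alkyne, whose triple bond joins C3, which bears a hydrogen, to C9, which bears the ethoxy group. On the right-hand side stands one molecule, with a five-membered ring of O2, C9, C3, C5 and N8. Two bonds form in both reactions: C5-C3 and O2-C9. The double bond C5-N8 drops to a single bond. C3-C9, triple on the left, is a double bond on the right, and the formal charges on N8 and O2 are gone. The changed group stands directly on C5, an atom whose bonds change, on both sides of each reaction: on the left on the carbon of the nitrone's double bond, on the right on the ring carbon between N8 and C3.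

The four reaction energies are computed at B3LYP-D3(BJ)/def2-SVP for the gas phase; either member's reaction energy is a difference between the separate, relaxed molecules of the two sides: right-hand side less left-hand side; lower means further towards the negative; at 1.0 kcal/mol or less apart, two reaction energies are too close to call; structures are not part of the comparison: reactants and products are those of B3LYP-D3(BJ)/def2-SVP, and so are the harmonic frequencies; zero-point correction means adding, for each molecule, the energy that its harmonic vibrations keep at absolute zero.

For the reaction energy in electronic energy the calculation returns -56.8 kcal/mol for the acetyl member and -52.3 kcal/mol for the vinyl member, so that the acetyl member lies 4.5 kcal/mol lower.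

In the zero-point-corrected energy the acetyl member shows a reaction energy of -53.3 kcal/mol, the vinyl member one of -48.6 kcal/mol, so that the acetyl member lies 4.7 kcal/mol lower.

Subtracting the acetyl member's reaction energy from the vinyl member's gives the energy of a formal exchange: the vinyl member's reaction forwards, the acetyl member's backwards.

As the kind of energy changes, the acetyl member's reaction energy shifts by +3.5 kcal/mol, the vinyl member's by +3.7 kcal/mol: the difference goes from +4.5 kcal/mol to +4.7 kcal/mol, a change of 0.2 kcal/mol.

For this class the count runs over 301 pairs, which draw on 307 reactions: one reaction energy shifts by 4.0 kcal/mol and a pair's difference by 0.2 kcal/mol (median sizes); in eight pairs out of ten the difference changes by 0.4 kcal/mol at most; for the 193 pairs that can be ranked in electronic energy, the ranking in the zero-point-corrected energy is the same in 187, reversed in none and too close to call in 6; this pair is part of that count.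

If a further pair from the class is to be judged, take the difference in the zero-point-corrected energy to be its value in electronic energy: within 0.4 kcal/mol of that value eight times out of ten; the ranking is kept in 187 of 193 ranked pairs; one reaction energy alone shifts by 4.0 kcal/mol in the median, at least double the 0.2 kcal/mol of a difference; the counts compare one setting with the other and give no verdict on the harmonic treatment.

This pair's own difference changes by 0.2 kcal/mol between the two settings, within the rule's 0.4 kcal/mol; in electronic energy as in the zero-point-corrected energy, the lower reaction energy belongs to the acetyl member.

How often such an estimate holds was counted on some computed cases of the class; for further cases it may hold less often.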